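`Fc1ccccc1[C:6]#[N+:9][S-:7].COC(=O)[CH:3]=[CH2:2]`

An ortho-fluorophenyl ring on C6 and a methyl ester group on C3 are the groups at the reacting atoms of the step drawn as `Fc1ccccc1[C:6]#[N+:9][S-:7].COC(=O)[CH:3]=[CH2:2]>>COC(=O)[C@H:3]1[C:6](c2ccccc2F)=[N:9][S:7][CH2:2]1`. As drawn, from left to right, this step is a 1,3-dipolar cycloaddition of a nitrile sulfide to an alkene.

The nitrile sulfide `Fc1ccccc1[C:6]#[N+:9][S-:7]` holds a chain of three heavy atoms, C6, N9 and S7: a triple bond joins C6 to N9, and a single bond joins N9 to S7. N9 carries the formal positive charge and S7 the formal negative charge, and the molecule as a whole is neutral. C6 bears the aryl ring as its only other substituent, and the fluorine stands on the ring carbon next to the one bonded to C6. N9 has no substituent beyond C6 and S7, and S7 is bonded to N9 alone. The alkene `[CH2:2]=[CH:3]C(=O)OC` has its double bond between C3 and C2. C3 bears one hydrogen and the carbonyl carbon of the ester group; C2 is a methylene end with two hydrogens and no other substituent.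

Two bonds form: C6-C3 joins the aryl-bearing carbon to the ester-bearing carbon, and S7-C2 joins the sulfur to the methylene end. In the same step, the C6-N9 triple bond drops to a double bond and the C3-C2 double bond drops to a single bond. The aryl ring and the ester group keep all their own bonds. The product `COC(=O)[C@@H:3]1[CH2:2][S:7][N:9]=[C:6]1c1ccccc1F` holds a new five-membered ring of C3, C6, N9, S7 and C2 and carries no formal charges; C3 is now a stereocentre bearing the ester group and its hydrogen, and C6 bears the aryl ring.

On geometries from B3LYP-D3(BJ)/def2-SVP throughout: electronic energies in the gas phase, with barriers from the complex of the two partners. The two molecules first bind to a complex that lies 0.4 kcal/mol below them at B3LYP/def2-SVP; from the separated molecules the saddle point stands at 11.0 kcal/mol: the barriers here count from the complex, where the climb starts. The depth of the complex is no sharp number here: in a double-zeta basis close partners borrow each other's basis functions, and that lowers both the complex and the transition state by a few kcal/mol against the separated molecules. Between B3LYP/def2-SVP and B3LYP-D3(BJ)/def2-SVP this step's barrier moves by -2.3 kcal/mol: from 11.4 kcal/mol to 9.1 kcal/mol. The 667 steps of its class computed alike show -2.7 kcal/mol in the median for that change, eight of ten between -3.8 kcal/mol and -1.2 kcal/mol: this step lies inside that span. What to allow for on a next step of this class computed alike: 1.5 kcal/mol around the barrier at B3LYP/def2-SVP with the class's median added, as in eight of ten or more of these steps. On this step itself 11.4 kcal/mol with the median added gives 8.7 kcal/mol, 0.4 kcal/mol from the 9.1 kcal/mol at B3LYP-D3(BJ)/def2-SVP: within that allowance; with nothing added the two barriers lie 2.3 kcal/mol apart; this step is itself among the 667 steps counted.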